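How high is the climb in this one step? I start from the drawing: `c1csc([C:4]#[N+:3][O-:1])c1.C[C:5]([N+](=O)[O-])=[CH2:6]>>C[C@@:5]1([N+](=O)[O-])[O:1][N:3]=[C:4](c2cccs2)[CH2:6]1`

As drawn, from left to right, this step is a 1,3-dipolar cycloaddition of a nitrile oxide to an alkene.

Partner A is `[O-:1][N+:3]#[C:4]c1cccs1`, which bears O1, N3 and C4, and partner B is `[CH2:6]=[C:5](C)[N+](=O)[O-]`, which bears C5 and C6.

I read the atoms. In partner A, C4 carries the thiophene ring and is joined to N3, and N3 is joined to O1. In partner B, C5 carries a methyl group and a nitro group, and C6 is a bare methylene end. Two bonds form: C4-C6 and O1-C5. None breaks. C6-C5 drops to a single bond. C4-N3 is drawn triple and ends double. The new ring holds O1, N3, C4, C6 and C5, five atoms in all.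

What is open? Which orbital pair is the closer one? Do both new bonds arise in a single stage? How far has each come at the saddle point?

I take the orbitals. The gap from the HOMO of partner B to the LUMO of partner A at B3LYP-D3(BJ)/def2-SVP, 6.3 eV, is larger than the gap from the HOMO of partner A to the LUMO of partner B at B3LYP-D3(BJ)/def2-SVP, 3.8 eV.

Now the path. The path has a single stage. The optimised saddle point has lengths of 2.15 Å for C4-C6 and 2.37 Å for O1-C5 at the transition state. The finished ring has C4-C6 at 1.51 Å at the product end of the path and O1-C5 at 1.42 Å.

I need a measure of bond change. By bond order is meant the Wiberg bond order in the IAO basis, by charge the IAO charge, at B3LYP-D3(BJ)/def2-SVP. How far has each new bond come? C4-C6 stands at 32% of its change in bond order at the transition state, and O1-C5 stands at 19% of its change in bond order. Along the path O1-C5 lags behind C4-C6. The calculation assigns a synchronicity of 0.73 at the transition state.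

What of the bonds already present? The saddle point carries a bond order of 2.02 for C4-N3 at the transition state, a bond order of 1.58 for C6-C5 and a bond order of 1.43 for O1-N3.

Where between the two ends does this point lie? On average the two forming bonds stand at 25% of their change in bond order. The saddle point is early.

Back to my question, and for that I need energies. Unless something else is named, an energy here is a free energy (harmonic, 1 atm) at ωB97M-V/def2-TZVP on geometries from B3LYP-D3(BJ)/def2-SVP in the gas phase and a barrier is counted from the complex of the two partners. The climb comes out as a barrier of 19.6 kcal/mol in free energy (harmonic, 1 atm) above the complex of the two partners at ωB97M-V/def2-TZVP//B3LYP-D3(BJ)/def2-SVP in the gas phase.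

Where does the step end? It closes with a -40.1 kcal/mol reaction energy in free energy (harmonic, 1 atm) between the minima at the two ends of the path at ωB97M-V/def2-TZVP//B3LYP-D3(BJ)/def2-SVP in the gas phase.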